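`O=[CH:6][CH2:9][C:2](=O)[CH3:8]`

The bonds to deal with are H8-H6, which has to be made, and C8-H8, C2-C9 and C6-H6, which have to be broken, in the reaction `O=[CH:6][CH2:9][C:2](=O)[CH3:8]>>O=[C:2]=[CH2:8].O=[C:6]=[CH2:9].[H][H]`. What is called its class here: steps of two public data sets, computed anew, whose bonds form, break and change in order between the same elements and in the same pattern as this one's.

The single molecule on the left is a chain of four carbons bearing a ketone and an aldehyde. C8 is a methyl carbon, and H8 is one of its three hydrogens. C8 is bonded to C2, the ketone carbon, which carries a double-bonded oxygen. C2 is bonded to C9, a methylene carbon with two hydrogens of its own. C9 is bonded to C6, the aldehyde carbon, which carries a double-bonded oxygen and the hydrogen H6. The two carbonyl groups are therefore separated by the one methylene carbon C9, and H8 and H6 stand on the two end carbons of the chain. The molecule is neutral, and the four carbons carry nothing beyond these hydrogens and the two oxygens.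

C2-C9 breaks, which splits the chain between the ketone carbon and the methylene carbon. C8-H8 breaks at the methyl end, C6-H6 breaks at the aldehyde end, and H8-H6 forms. All these changes belong to the same step, and one molecule gives three. The right side holds two ketene molecules and a hydrogen molecule: C8-C2 and C9-C6 are now double bonds, C2 and C6 each keep their oxygen, and C8 and C9 are each a methylene end with two hydrogens. At the saddle point the reacting atoms form a ring of six atoms: H8, C8, C2, C9, C6 and H6.

Electronic energies in the gas phase, barriers from the minimum at the reactant end of the path; both levels on geometries from B3LYP-D3(BJ)/def2-SVP. The barrier of this step: 93.3 kcal/mol at B3LYP/def2-SVP; 92.0 kcal/mol at B3LYP-D3(BJ)/def2-SVP; the move, -1.3 kcal/mol. Among the 35 steps of its class computed alike the median move is -1.8 kcal/mol; between -2.5 kcal/mol and -1.2 kcal/mol lie eight of ten: this step lies inside that span. The barrier at B3LYP/def2-SVP with the class's median added came within 0.7 kcal/mol of the barrier at B3LYP-D3(BJ)/def2-SVP in eight of ten or more of these steps: allow for as much on a next step of the class. For this step the sum is 91.5 kcal/mol and the barrier at B3LYP-D3(BJ)/def2-SVP 92.0 kcal/mol: 0.5 kcal/mol apart, within the allowance; without the median added the miss is 1.3 kcal/mol; this step is one of the 35 steps counted.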